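`CO[C@@H]1[C@@H]([N+](=O)[O-])[C@@H:3]2[C:6](=O)[O:7][C@H:8]1[CH:4]=[CH:2]2`

Two bonds have to break in this step, C3-C6 and C8-O7: `CO[C@@H]1[C@@H]([N+](=O)[O-])[C@@H:3]2[C:6](=O)[O:7][C@H:8]1[CH:4]=[CH:2]2>>O=[C:6]=[O:7].CO[C@@H]1[C@@H]([N+](=O)[O-])[CH:3]=[CH:2][CH:4]=[CH:8]1`. As drawn, from left to right, this step is a retro-Diels-Alder loss of carbon dioxide from the bicyclic adduct of a 2-pyrone and an alkene.

The reactant is `CO[C@@H]1[C@@H]([N+](=O)[O-])[C@@H:3]2[C:6](=O)[O:7][C@H:8]1[CH:4]=[CH:2]2`. C3 and C8 are its bridgeheads, and three bridges of two atoms each run between them. One bridge is the ester group, with the carbonyl carbon C6 on C3 and the ring oxygen O7 on C8. A second bridge is C2 and C4, joined by the carbon-carbon double bond, with C2 on C3 and C4 on C8. The third bridge holds two saturated carbons: the one on C3 carries the nitro group, and the one on C8 carries the methoxy group. Each ring of the drawn bicycle has six atoms.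

The ester bridge leaves as `O=[C:6]=[O:7]`, in which O7-C6 rises to a double bond. The remaining ring is `CO[C@@H]1[C@@H]([N+](=O)[O-])[CH:3]=[CH:2][CH:4]=[CH:8]1`, and it keeps both the nitro group and the methoxy group. In that ring C3-C2 rises to a double bond, C4-C8 rises to a double bond, and C2-C4 drops to a single bond.

The level is B3LYP-D3(BJ)/def2-SVP in the gas phase, the energies are given in electronic energy and a barrier is counted from the minimum at the reactant end of the path, unless something else is named. By bond order is meant the Wiberg bond order in the IAO basis, by charge the IAO charge.

Along the path, attention belongs on the two atoms C3 and C8 and their bonds to the ester bridge, C3-C6 and C8-O7: once 51% of the stretch of the path in which the bonds change lies behind, the electronic energy at B3LYP-D3(BJ)/def2-SVP in the gas phase has come to 32.7 kcal/mol above the minimum at the reactant end of the path; C3-C6 measures 1.82 Å (bond order 0.56), C8-O7 measures 2.14 Å (0.29). Where does the transition state lie? The transition state comes at 52% of the stretch of the path in which the bonds change. The calculation gives a 32.8 kcal/mol barrier at B3LYP-D3(BJ)/def2-SVP in the gas phase, in electronic energy, above the minimum at the reactant end of the path for the climb to the transition state, with a 40.5 kcal/mol barrier at ωB97M-V/def2-TZVP//B3LYP-D3(BJ)/def2-SVP in the gas phase, in electronic energy, above the minimum at the reactant end of the path beside it. How far have the two breaking bonds got at that saddle point? The two breaking bonds have made 56% of their change in bond order at the transition state, on average: by that measure (under 40% early, over 60% late) it is central; where it lies on the way, in per cent of the stretch, is another measure.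

Do C3-C6 and C8-O7 break together or one after the other? Along the path C8-O7 changes before C3-C6. In numbers, C8-O7 has made half of its change by 39% of the stretch of the path in which the bonds change, and C3-C6 has made half of its change by 58% of that stretch. The path runs in one stage.

C3 and C8 remain the atoms to watch: once 98% of the stretch of the path in which the bonds change lies behind, the electronic energy at B3LYP-D3(BJ)/def2-SVP in the gas phase has come to 13.2 kcal/mol above the minimum at the reactant end of the path; C3-C6 measures 2.39 Å (bond order 0.08), C8-O7 measures 2.44 Å (0.03). The path goes on beyond the point at 98% of that stretch: the energy there is still 24.0 kcal/mol above the minimum at the product end of the path. For the whole step the calculation finds a -10.8 kcal/mol reaction energy at B3LYP-D3(BJ)/def2-SVP in the gas phase, in electronic energy, between the minima at the two ends of the path.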